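The forecaster had the structures in front of it, the bonds that change, the level and the medium. It was also told to look at the boat form of the transition state. What it could not see was any energy, any length or any bond order from the calculation.

The step as drawn is `C/[CH:7]=[CH:9]\[CH2:3][O:6]/[CH:4]=[CH:8]/c1ccc(Cl)cc1>>C[C@H:7]([CH:9]=[CH2:3])[C@H:8](c1ccc(Cl)cc1)[CH:4]=[O:6]`. As drawn, from left to right, this step is a Claisen-type [3,3]-sigmatropic rearrangement of an allyl vinyl or allyl aryl ether, sulfide or amine.

Reading the starting ether along the chain, a methyl group sits on C7, and a cis double bond joins C7 and C9. Next comes the methylene carbon C3, bonded to the ether oxygen O6. O6 is bonded to C4, a double bond joins C4 and C8, and the chlorophenyl group sits on C8. To reach the product, O6-C3 breaks and C8-C7 forms. C4-O6 rises to a double bond, which gives the aldehyde. C3-C9 rises to a double bond at the other end of the molecule, which leaves a terminal alkene. C8-C4 drops to a single bond, and C9-C7 drops to a single bond. Going round C3, O6, C4, C8, C7 and C9 gives the six atoms of the reacting ring.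

The forecaster reasoned that a boat should carry a penalty against a chair. It argued that the cis methyl group on C7 would offset part of that penalty. The forecaster judged that the conjugation of the aryl ring would be lost as C8 turns tetrahedral, and that this should push the barrier up. It also expected the ring to spread partial radical or anionic character at C8, which should encourage a looser geometry. The forecaster concluded that the barrier would stand somewhat above that of an unsubstituted parent. It expected C8-C7 to be long at the transition state and O6-C3 to be moderately stretched. The forecaster reasoned that the new carbon-oxygen double bond would supply the driving force, so the transition state should lie roughly midway.

Now for the calculation, and the height of the climb comes at the start. What follows is electronic energy with zero-point energy at ωB97M-V/def2-TZVP on geometries from B3LYP-D3(BJ)/def2-SVP in the gas phase, with each barrier counted from the minimum at the reactant end of the path, wherever nothing else is named. The calculation gives a barrier of 34.2 kcal/mol at ωB97M-V/def2-TZVP//B3LYP-D3(BJ)/def2-SVP in the gas phase, in electronic energy with zero-point energy, above the minimum at the reactant end of the path. The blind forecast of 31.0 kcal/mol for the barrier in electronic energy with zero-point energy above the minimum at the reactant end of the path at ωB97M-V/def2-TZVP//B3LYP-D3(BJ)/def2-SVP in the gas phase lies 3.2 kcal/mol under the calculated value. Between the two ends, the step comes out at a -14.1 kcal/mol reaction energy at ωB97M-V/def2-TZVP//B3LYP-D3(BJ)/def2-SVP in the gas phase, in electronic energy with zero-point energy, between the minima at the two ends of the path.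

The geometry is the next thing a chemist would ask about, starting with the bond that has to be made. In the product, C8 and C7 are joined, with a C8-C7 distance of 1.56 Å at the product end of the path. The optimised saddle point has a C8-C7 distance of 2.53 Å at the transition state. The forecast of 2.35 Å for C8-C7 is 0.18 Å shorter than the calculated value.

The ether bond on the other side of the ring begins with an O6-C3 distance of 1.43 Å at the reactant end of the path. At the saddle point, the structure has an O6-C3 distance of 2.06 Å at the transition state. The forecast of 1.92 Å for O6-C3 is 0.14 Å shorter than the calculated value and counts as a hit.

Distances are one measure, and electrons are another. Bond orders are Wiberg bond orders in the IAO basis and charges are IAO charges, at B3LYP-D3(BJ)/def2-SVP. On the oxygen, the calculation has -0.31 e on O6 at the reactant end of the path and -0.43 e on O6 at the transition state. The methylene carbon that parts from it carries -0.04 e on C3 at the reactant end of the path and -0.14 e on C3 at the transition state.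

Bond orders come next, and the two bonds drawn as forming and breaking stand at a bond order of 0.22 for C8-C7 and a bond order of 0.33 for O6-C3. The bonds on their way to double bonds show a bond order of 1.47 for C4-O6 and a bond order of 1.44 for C3-C9. The bonds on their way to single bonds show a bond order of 1.43 for C8-C4 and a bond order of 1.51 for C9-C7.

Expressed as progress, C8-C7 stands at 23% of its change in bond order, and O6-C3 stands at 64% of its change in bond order. O6-C3 is further along than C8-C7 at the transition state. Along the path the bonds change in one stage. The two forming and breaking bonds have made 44% of their change in bond order on average at the transition state, with a synchronicity of 0.53 at the transition state. As to where the transition state stands on the path, the blind forecast that the transition state would be central holds: the transition state is central.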